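What is "the barrier" of this step, when one saddle point can be quoted as so many different numbers?

Let us begin with the drawing: `C=C[N:3]=[N+:7]=[N-:8].N#C[C:1](C#N)=[CH2:4]>>C=C[N:3]1[N:7]=[N:8][C:1](C#N)(C#N)[CH2:4]1`. N3 carries a vinyl group and stands at one end of the azide chain N3, N7, N8. C1 carries two cyano groups, and C4 is a bare methylene end. The new bonds are N3-C4 and N8-C1. The product is a five-membered ring of three nitrogens and two carbons.

As drawn, from left to right, this step is a 1,3-dipolar cycloaddition of an azide to an alkene.

The forecaster reasoned that the two cyano groups made the alkene strongly electron-poor. The barrier should then lie beneath that of an azide adding to an unactivated alkene. The forecaster reasoned that charge transfer should offset the cost of bending the azide and pyramidalizing the alkene. The forecaster argued that two pi bonds were traded for two new sigma bonds. That trade should make the step run downhill.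

Now to the calculation. Energies are given in electronic energy at ωB97M-V/def2-TZVP//B3LYP-D3(BJ)/def2-SVP in the gas phase and a barrier is counted from the separated molecules, unless something else is named. For this step it arrives at a 16.0 kcal/mol barrier at ωB97M-V/def2-TZVP//B3LYP-D3(BJ)/def2-SVP in the gas phase, in electronic energy, above the separated molecules. The blind forecast of 13.5 kcal/mol for the barrier in electronic energy above the separated molecules at ωB97M-V/def2-TZVP//B3LYP-D3(BJ)/def2-SVP in the gas phase turned out 2.5 kcal/mol too low.

Keep that saddle point and change the kind of energy. The first correction brings a 16.9 kcal/mol barrier at ωB97M-V/def2-TZVP//B3LYP-D3(BJ)/def2-SVP in the gas phase, in electronic energy with zero-point energy, above the separated molecules. The enthalpy of activation is the difference in enthalpy between the saddle point and the separated molecules. Here the ladder continues with a 16.5 kcal/mol barrier at ωB97M-V/def2-TZVP//B3LYP-D3(BJ)/def2-SVP in the gas phase, in enthalpy, above the separated molecules. The next rung is a 28.4 kcal/mol barrier at ωB97M-V/def2-TZVP//B3LYP-D3(BJ)/def2-SVP in the gas phase, in free energy (harmonic, 1 atm), above the separated molecules. A new treatment of the low modes brings a 29.2 kcal/mol barrier at ωB97M-V/def2-TZVP//B3LYP-D3(BJ)/def2-SVP in the gas phase, in free energy (low modes after Grimme, 1 atm), above the separated molecules. The standard state comes next, with a 26.5 kcal/mol barrier at ωB97M-V/def2-TZVP//B3LYP-D3(BJ)/def2-SVP in the gas phase, in free energy (harmonic, 1 M), above the separated molecules beside a 27.4 kcal/mol barrier at ωB97M-V/def2-TZVP//B3LYP-D3(BJ)/def2-SVP in the gas phase, in free energy (low modes after Grimme, 1 M), above the separated molecules.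

Now keep the geometries and vary the level. On the geometries optimised at B3LYP-D3(BJ)/def2-SVP, the saddle point's and those of the minima on both sides, the barrier in electronic energy above the separated molecules in the gas phase comes to 10.7 kcal/mol at B3LYP-D3(BJ)/def2-SVP, 13.8 kcal/mol at M06-2X/6-31G(d), 15.3 kcal/mol at ωB97X-D/6-311+G(d,p), 13.5 kcal/mol at ωB97X-D/def2-SVP and 16.0 kcal/mol at ωB97M-V/def2-TZVP. Taken one at a time, going from B3LYP-D3(BJ)/def2-SVP to M06-2X/6-31G(d)//B3LYP-D3(BJ)/def2-SVP, in electronic energy in the gas phase, raises the barrier, counted from the separated molecules, by 3.1 kcal/mol. In the same way, going from B3LYP-D3(BJ)/def2-SVP to ωB97X-D/def2-SVP//B3LYP-D3(BJ)/def2-SVP, in electronic energy in the gas phase, raises the barrier, counted from the separated molecules, by 2.8 kcal/mol. Likewise, going from B3LYP-D3(BJ)/def2-SVP to ωB97X-D/6-311+G(d,p)//B3LYP-D3(BJ)/def2-SVP, in electronic energy in the gas phase, raises the barrier, counted from the separated molecules, by 4.6 kcal/mol.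

Last comes the medium. At B3LYP-D3(BJ)/def2-SVP, in electronic energy, a conductor-like polarizable continuum model of toluene in place of the gas phase lowers the barrier, counted from the separated molecules, by 1.3 kcal/mol. Beside that, at B3LYP-D3(BJ)/def2-SVP, in electronic energy, the SMD (solvation model based on density) continuum model of toluene in place of the gas phase lowers the barrier, counted from the separated molecules, by 2.2 kcal/mol. For the other solvent, at B3LYP-D3(BJ)/def2-SVP, in electronic energy, a conductor-like polarizable continuum model of acetonitrile in place of the gas phase lowers the barrier, counted from the separated molecules, by 2.6 kcal/mol. Its second model completes the set: at B3LYP-D3(BJ)/def2-SVP, in electronic energy, the SMD (solvation model based on density) continuum model of acetonitrile in place of the gas phase lowers the barrier, counted from the separated molecules, by 3.8 kcal/mol.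

And where does the step lead? The path closes with a reaction energy of -15.6 kcal/mol at ωB97M-V/def2-TZVP//B3LYP-D3(BJ)/def2-SVP in the gas phase, in electronic energy, between the minima at the two ends of the path. The geometry's level gives a reaction energy of -10.3 kcal/mol at B3LYP-D3(BJ)/def2-SVP in the gas phase, in electronic energy, between the minima at the two ends of the path. The step also carries a reaction energy of -22.8 kcal/mol at ωB97M-V/def2-TZVP//B3LYP-D3(BJ)/def2-SVP in the gas phase, in electronic energy, between the separate, relaxed molecules of the two sides. For that reaction energy, the blind forecast of -33.0 kcal/mol for the reaction energy in electronic energy between the separate, relaxed molecules of the two sides at ωB97M-V/def2-TZVP//B3LYP-D3(BJ)/def2-SVP in the gas phase turned out 10.2 kcal/mol too low.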